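Question: in the reaction `COC(=O)C[C:5]#[N+:2][S-:9].C/[CH:8]=[CH:4]/OC(F)(F)F>>COC(=O)C[C:5]1=[N:2][S:9][C@H:8](C)[C@H:4]1OC(F)(F)F`, which bonds are made and broken, and how high is the barrier of this step?

Two new bonds have to be made: C5-C4 forms, and S9-C8 forms. No bond breaks outright. Two bonds keep their atoms and lose one bond order each: C5-N2 drops to a double bond, and C4-C8 drops to a single bond. All four changes belong to the same step, which has one saddle point between the complex of the two partners and the product.

The structures show where these changes come from. The nitrile sulfide `COC(=O)C[C:5]#[N+:2][S-:9]` carries a chain of three atoms, C5, N2 and S9, with C5 triply bonded to N2. Formally, N2 bears the positive charge and S9 the negative one. At its other side, C5 holds a methylene group, and that group leads to the methyl ester. The alkene `C/[CH:8]=[CH:4]/OC(F)(F)F` has its double bond between C4 and C8. C4 bears a hydrogen and the trifluoromethoxy group, attached through oxygen, and C8 bears a hydrogen and a methyl group; these two groups stand trans across C4-C8 as drawn.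

The two ends of the chain, C5 and S9, each take one end of the double bond: C5 pairs with C4, and S9 pairs with C8. S9 starts with one neighbour and ends with two, N2 and C8. C5 starts with two neighbours and ends with three. N2 keeps its two neighbours. The product `COC(=O)C[C:5]1=[N:2][S:9][C@H:8](C)[C@H:4]1OC(F)(F)F` is a neutral five-membered ring of C5, N2, S9, C8 and C4 with no formal charges. C4 and C8 are now stereocentres, and the ester group and the trifluoromethoxy group come through unchanged.

Each number in a solvent rests on single points at the gas-phase geometries, in electronic energy at B3LYP-D3(BJ)/def2-SVP, and is set against the gas phase; the barrier is counted from the complex of the two partners; up to 0.5 kcal/mol counts as about the same. For this pair of partners the calculation gives a barrier of 15.9 kcal/mol in the gas phase. For acetonitrile, the conductor-like model raises the barrier by 0.3 kcal/mol; SMD raises it by 0.2 kcal/mol: both count as about the same as in the gas phase. For toluene, the conductor-like model raises the barrier by 0.2 kcal/mol; SMD raises it by 0.4 kcal/mol: both count as about the same as in the gas phase. Acetonitrile and toluene leave the barrier about where the other does, 0.1 kcal/mol apart, both in the conductor-like model. By charge is meant the IAO charge. The labelled atoms are, as drawn, C5, N2 and S9 of the nitrile sulfide and C4 and C8 of the alkene; at them C5-C4 and S9-C8 form, C5-N2 drops to a double bond, and C4-C8 drops to a single bond. At the transition state the labelled atoms bear about as much charge, signs aside, as at the reactant end of the path. In every 100 steps computed alike whose labelled atoms bear about as much charge, signs aside, at the transition state, acetonitrile in the conductor-like model lowers the barrier in 46, raises it in 18 and leaves it about the same in 36: this step belongs to the 36 with about the same barrier; in SMD acetonitrile leaves this step's barrier about the same.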